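What did the forecaster have in front of it? It could see the drawn structures, the bonds that change, the level, the medium and the question asked. It could see no number of the calculation. We put the same drawing on the board: `C[N+:1](=[CH2:3])[N-:6]C(=O)C(F)(F)F.CO[CH:5]=[CH2:2]>>CO[C@H:5]1[N:6](C(=O)C(F)(F)F)[N:1](C)[CH2:3][CH2:2]1`. The step drawn here, read from left to right, is a 1,3-dipolar cycloaddition of an azomethine imine to an alkene. Partner A is `[CH2:3]=[N+:1](C)[N-:6]C(=O)C(F)(F)F`, which bears N1, C3 and N6, and partner B is `[CH2:2]=[CH:5]OC`, which bears C2 and C5.

Let us read the drawing slowly. In partner A, N1 carries a formal positive charge and a methyl group, and it is double-bonded to the methylene carbon C3. Next to N1 stands N6, with a formal negative charge and a trifluoroacetyl group. In partner B, the methoxy group is bonded to C5, and C5 is double-bonded to the terminal carbon C2. Two bonds form, C3-C2 and N6-C5. C3-N1 drops to a single bond, and C2-C5 drops to a single bond. The product holds a five-membered ring. Before we talk about how far any bond has come, we fix our terms: by bond order is meant the Wiberg bond order in the IAO basis, by charge the IAO charge, at B3LYP-D3(BJ)/def2-SVP.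

Now the forecaster's reasoning. The forecaster reasoned that the trifluoroacetyl group on N6 would drain density from the dipole and make C3 a good electrophile. It reasoned that the methoxy group on C5 would push density onto C2. The forecaster concluded that C2 should reach for C3. The forecaster expected the C3-C2 bond to be well along at the transition state. N6 and C5 were thought to carry donor character in the starting materials (mistakenly for C5, since the donor end of this alkene is C2), and the forecaster expected N6-C5 to lag well behind. It also reasoned that a well-matched pair should gain a good deal of stabilization from charge transfer at the transition state. That stabilization was thought to keep the barrier down. The forecaster guessed a figure for the barrier and a length for each forming bond. It reasoned that both bonds should still be long at the transition state and that the ring should be far from closed. It concluded that the transition state should lie early on the path.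

We turn to the calculation. The optimised saddle point has a single imaginary frequency of 375i cm-1. Let us measure the carbon-carbon contact there: the structure has C3-C2 at 2.02 Å at the transition state, and the new bond ends as C3-C2 at 1.53 Å at the product end of the path. The blind forecast of 2.15 Å for C3-C2 at the transition state was 0.13 Å too long, which counts as a hit. The contact between nitrogen and carbon comes next, with N6-C5 at 2.65 Å on the way to N6-C5 at 1.47 Å at the product end of the path. The blind forecast of 2.55 Å for N6-C5 at the transition state was 0.10 Å too short, which counts as a hit.

How far have the changing bonds come? For the forming bonds the saddle point shows C3-C2 with a bond order of 0.48 and N6-C5 with a bond order of 0.13. The bonds drawn double in the reactants stand at C3-N1 with a bond order of 1.33 and C2-C5 with a bond order of 1.43. C3-C2 has made 48% of its change in bond order, and N6-C5 has made 14% of its change in bond order. On average the two forming bonds stand at 31% of their change in bond order. The blind forecast that the transition state would be early holds: the saddle point is early. At the transition state, N6-C5 is less advanced than C3-C2. Looking at the motion itself, C3-C2 makes up 88% of the stretching of the two forming bonds in the imaginary mode, and N6-C5 makes up 12% of the stretching of the two forming bonds in the imaginary mode. The path runs in one stage.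

We now need energies, and we agree on the terms: unless something else is named, barriers are counted from the separated molecules and given in electronic energy with zero-point energy, in the gas phase, at ωB97M-V/def2-TZVP//B3LYP-D3(BJ)/def2-SVP. Among the frontier orbitals of the two partners, the gap from the HOMO of partner A to the LUMO of partner B at B3LYP-D3(BJ)/def2-SVP, 7.7 eV, is larger than the gap from the HOMO of partner B to the LUMO of partner A at B3LYP-D3(BJ)/def2-SVP, 3.9 eV. At the saddle point the partners pay for their distortion: the electronic distortion energy of partner B at B3LYP-D3(BJ)/def2-SVP in the gas phase, 10.2 kcal/mol, is smaller than that of partner A, 16.4 kcal/mol. Against that payment stands an electronic interaction energy of -28.5 kcal/mol between the two distorted partners at the transition state at B3LYP-D3(BJ)/def2-SVP in the gas phase. Over the whole step, the calculation gives a reaction energy of -44.1 kcal/mol in electronic energy with zero-point energy between the separate, relaxed molecules of the two sides at ωB97M-V/def2-TZVP//B3LYP-D3(BJ)/def2-SVP in the gas phase. As for the climb itself, the barrier in electronic energy with zero-point energy above the separated molecules in the gas phase, always with the saddle point and the minima on both sides as optimised at B3LYP-D3(BJ)/def2-SVP, comes to 5.3 kcal/mol at B3LYP-D3(BJ)/def2-TZVP, 7.0 kcal/mol at ωB97X-D/def2-TZVP and 6.6 kcal/mol at ωB97M-V/def2-TZVP. The blind forecast of 11.0 kcal/mol for the barrier in electronic energy with zero-point energy above the separated molecules at ωB97M-V/def2-TZVP//B3LYP-D3(BJ)/def2-SVP in the gas phase was 4.4 kcal/mol too high.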